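`C#[C:4][C@@H:7](C)[C:8](N)=[O:3]`

Start with the bonds, and take them by their labels. C7-C4 breaks, and C4-O3 forms. Those are the two changes that the drawn structures demand, and you can follow them in the labelled reaction `C#[C:4][C@@H:7](C)[C:8](N)=[O:3]>>C#[C:4][O:3]/[C:8](N)=[CH:7]/C`.

What do you have in hand at the start? The reactant `C#[C:4][C@@H:7](C)[C:8](N)=[O:3]` is a primary amide. Its carbonyl carbon is C8, its carbonyl oxygen is O3, and C8 is bonded to C7. C7 in turn carries a methyl group, a hydrogen and the ethynyl group, whose inner carbon is C4. Now look at the product `C#[C:4][O:3]/[C:8](N)=[CH:7]/C`. The ethynyl group has left carbon and stands on oxygen. What happens to the amide skeleton in between? C8-O3 drops to a single bond, and C7-C8 rises to a double bond. The amino group stays on C8 and the methyl group stays on C7 throughout.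

Which atoms take part? Count them: C4, C7, C8 and O3. At the saddle point these reacting atoms form a ring of four atoms, with C4 passing from C7 to O3 across the C7-C8-O3 chain.

Now you need energies, and an energy always belongs to some level. State the convention once: the level is B3LYP-D3(BJ)/def2-SVP in the gas phase and the energies are given in electronic energy, unless something else is named; a barrier is counted from the minimum at the reactant end of the path. The saddle point and the minima on both sides of it were optimised there, and every other level named below is a single point on those structures.

Here is what is open. How high is the barrier for this migration? And by how much does that number differ when you take the same structures to another level? Take the differences before the barriers themselves.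

Begin with the first of the two triple-zeta levels: going from B3LYP-D3(BJ)/def2-SVP to M06-2X/def2-TZVP//B3LYP-D3(BJ)/def2-SVP, in electronic energy in the gas phase, raises the barrier, counted from the minimum at the reactant end of the path, by 3.3 kcal/mol. And the second? Here going from B3LYP-D3(BJ)/def2-SVP to ωB97M-V/def2-TZVP//B3LYP-D3(BJ)/def2-SVP, in electronic energy in the gas phase, raises the barrier, counted from the minimum at the reactant end of the path, by 2.5 kcal/mol.

Keep those two differences in mind as you turn to the energy cost of the step itself. How much does it take to carry C4 from carbon to oxygen through that four-atom ring? Level by level, the barrier in electronic energy above the minimum at the reactant end of the path in the gas phase, always with the saddle point and the minima on both sides as optimised at B3LYP-D3(BJ)/def2-SVP, comes to 88.5 kcal/mol at B3LYP-D3(BJ)/def2-SVP, 87.4 kcal/mol at B3LYP/def2-SVP, 91.7 kcal/mol at M06-2X/def2-TZVP and 91.0 kcal/mol at ωB97M-V/def2-TZVP.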